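The groups on and next to the reacting atoms can be read off the reaction as drawn: `O=S(=O)(c1ccccc1)[N:1]=[N+:7]=[N-:4].C/[CH:3]=[CH:9]\[N+](=O)[O-]>>C[C@H:3]1[N:4]=[N:7][N:1](S(=O)(=O)c2ccccc2)[C@H:9]1[N+](=O)[O-]`. As drawn, from left to right, this step is a 1,3-dipolar cycloaddition of an azide to an alkene.

The azide is a chain of three nitrogen atoms, N1, N7 and N4. N1 carries the sulfonyl group, whose sulfur also bears a phenyl ring and two oxygen atoms. N7, in the middle of the chain, has a formal positive charge, and N4, the terminal atom, has a formal negative charge and carries no substituent. In the alkene, C3 and C9 are joined by the double bond and each bears one hydrogen. C3 also bears a methyl group and C9 a nitro group, and as drawn these two groups stand on the same side of the double bond.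

Two new bonds join the molecules: N1-C9 forms between the sulfonyl-bearing nitrogen and the nitro-bearing carbon, and N4-C3 forms between the terminal nitrogen and the methyl-bearing carbon. N1-N7 drops to a single bond, and C9-C3 drops to a single bond. N4-N7 is drawn as a double bond on both sides of the arrow. The sulfur-nitrogen bond at N1 and the carbon-nitrogen bond of the nitro group stay as drawn.

The product holds a new ring of C3, N4, N7, N1 and C9, with no formal charge at N7 or N4. In that ring N1 bears the sulfonyl group, C9 the nitro group and C3 the methyl group, and C3 and C9 are drawn as stereocentres.

Counted from the separated molecules; in this class two molecules meet at the saddle point; all at B3LYP-D3(BJ)/def2-SVP in the gas phase, the geometries and harmonic frequencies too. Vibrations keep half a quantum each even at absolute zero: the zero-point energy; its change on the way to the saddle point goes into the barrier. A correction of +1.1 kcal/mol leads from 14.1 kcal/mol in electronic energy to 15.2 kcal/mol with zero-point energy. 470 reactions of the class are counted: their median correction is +1.1 kcal/mol, and four of five run from +0.9 kcal/mol to +1.4 kcal/mol. For a further reaction of the class: its electronic barrier plus 1.1 kcal/mol, margin 0.3 kcal/mol: enough in at least four of five counted reactions. 14.1 kcal/mol plus 1.1 kcal/mol makes 15.2 kcal/mol; computed: 15.2 kcal/mol; the gap, 0.0 kcal/mol, lies inside the margin. B3LYP-D3(BJ)/def2-SVP puts this step's electronic barrier too low: on the same geometries ωB97M-V/def2-TZVP gives 21.7 kcal/mol.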